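On seeing the two structures, one would think at once of a very reactive dipole meeting an alkyne with nothing to help it along. The drawing is `C[C:1]#[N+:7][CH2-:8].CC(C)(C)[C:4]#[C:6]C>>CC(C)(C)[C:4]1=[C:6](C)[C:1](C)=[N:7][CH2:8]1`. As drawn, from left to right, this step is a 1,3-dipolar cycloaddition of a nitrile ylide to an alkyne. Partner A is `[CH2-:8][N+:7]#[C:1]C`, which bears C1, N7 and C8, and partner B is `C[C:6]#[C:4]C(C)(C)C`, which bears C4 and C6.

What can be read straight off the drawing? In partner A, C1 carries a methyl group and a triple bond to N7, and N7 is joined to the methylene end, C8. In partner B, a triple bond joins C4 and C6; C4 carries a tert-butyl group and C6 a methyl group. C1-C6 forms and C8-C4 forms. The product as drawn holds a five-membered ring, with a double bond between C4 and C6 and another between C1 and N7.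

From there the forecaster went on to energies and distances. The forecaster reasoned that a dipole of this reactive kind should have a low intrinsic barrier. It argued that an alkyne with no activating group would give a moderate orbital match. The forecaster thought that the tert-butyl group on C4 would make the approach of C8 difficult. C8-C4 was expected to be the longer of the two forming bonds at the transition state. The forecaster judged the step strongly exothermic, and it concluded that the transition state should be early, with both forming bonds long. The forecaster inferred a definite value for the barrier, and it guessed a definite distance for each forming bond.

A sceptic would want to take these claims one at a time, and to start with what the others rest on. Does the path pass over one saddle point, or does something sit between the two ends? The calculation finds a single imaginary frequency of 304i cm-1, and the path runs in one stage. With that settled, the distances can be asked about. How far apart are the atoms that have to meet? The optimised saddle point has a C1-C6 distance of 2.42 Å at the transition state. The forecast of 2.30 Å for C1-C6 was 0.12 Å too short, which counts as a hit. For the other forming bond the same structure has a C8-C4 distance of 2.62 Å. The forecast of 2.50 Å for C8-C4 was 0.12 Å too short, which counts as a hit. A distance means little until one knows where it is heading. At the far end of the reaction the two ring bonds stand at a C1-C6 distance of 1.48 Å at the product end of the path and a C8-C4 distance of 1.51 Å.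

Distances alone leave open how much bonding exists at the saddle point, and for that a second measure is needed. Here the charges are IAO charges and the bond orders are of Wiberg's kind, in the IAO basis, at B3LYP-D3(BJ)/def2-SVP. The new bonds carry a C1-C6 bond order of 0.20 at the transition state and a C8-C4 bond order of 0.19. On average the two forming bonds stand at 19% of their change in bond order. The blind forecast that the transition state would be early holds: the transition state is early.

What about the bonds already present in the partners? The saddle point has a C6-C4 bond order of 2.58 at the transition state and a C8-N7 bond order of 1.46. Then comes a harder question: do the two new bonds share the work evenly? Bond order is one way to ask it. C1-C6 and C8-C4 are about equally far along at the transition state, with a synchronicity of 0.99 at the transition state. The motion across the saddle point is another way to ask it. C1-C6 makes up 39% of the stretching of the two forming bonds in the imaginary mode, and C8-C4 makes up 61% of the stretching of the two forming bonds in the imaginary mode.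

Only now do energies come in, once it is clear which structures they belong to. In what follows, energies are given in electronic energy at ωB97M-V/def2-TZVP//B3LYP-D3(BJ)/def2-SVP in the gas phase, unless something else is named, and a barrier is counted from the complex of the two partners. How far apart in energy do the two ends of the path lie? The calculation arrives at a reaction energy in electronic energy between the minima at the two ends of the path at ωB97M-V/def2-TZVP//B3LYP-D3(BJ)/def2-SVP in the gas phase that comes to -87.6 kcal/mol. That leaves the height of the pass, and one method alone would be a thin basis for it, so the same structures were put to several. The barrier in electronic energy above the complex of the two partners in the gas phase, always with the saddle point and the minima on both sides as optimised at B3LYP-D3(BJ)/def2-SVP, comes to 16.0 kcal/mol at B3LYP-D3(BJ)/def2-SVP, 16.5 kcal/mol at M06-2X/6-31G(d), 17.6 kcal/mol at M06-2X/def2-TZVP, 18.0 kcal/mol at ωB97X-D/def2-SVP and 17.1 kcal/mol at ωB97M-V/def2-TZVP. The blind forecast of 11.0 kcal/mol for the barrier in electronic energy above the complex of the two partners at ωB97M-V/def2-TZVP//B3LYP-D3(BJ)/def2-SVP in the gas phase was 6.1 kcal/mol too low.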